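The forecaster thought at once of the charges on the substrate when it saw this reaction: `c1(c([C@@H]2CN[C@@H]([C@@H]2C[C@:5]([O-:4])([NH2+:9]CCC)OC)C(=O)O)cccc1)O.c1cc[nH:2][c:3](=[O:6])c1>>[NH:9]([C@:5](OC)(C[C@H]1[C@@H](C(=O)O)NC[C@H]1c1c(cccc1)O)[OH:4])CCC.[n:2]1cccc[c:3]1[OH:6]`.

The change drawn is a proton relay by way of 2-pyridone that turns a zwitterionic tetrahedral adduct into the neutral form.

The structures can be read directly. In the substrate, C5 carries O4 with a formal negative charge and N9 with a formal positive charge. N9 bears H9 and a propyl chain, and C5 also bears a methoxy group. The rest of the substrate is a five-membered nitrogen ring with an acid group and a hydroxyphenyl group. The pyridone is a six-membered ring, with H2 on N2 and O6 on C3. In the products, the former H2 sits on O4 and the former H9 sits on O6. Two bonds form, O4-H2 and H9-O6, and two bonds break, N9-H9 and N2-H2.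

What should such a reactant mean for the barrier? The forecaster reasoned that an alkoxide next to an ammonium centre would be a very strong base beside a strong acid. It argued that this charge-separated reactant would be very poorly stabilised, with only the pyridone at hand. It expected an easy step from such a reactant. The forecaster judged that an imperfect line from the nitrogen-hydrogen bond to O6 would add to the barrier. It assumed that loss of zero-point energy in the stretching modes would offset part of the electronic barrier.

What should the saddle point look like? The forecaster reasoned that the alkoxide would supply the driving force. It expected H2 to sit mostly on O4 in the transition structure. That should leave a pyridonate-like ring paired with the ammonium. The remaining motion at the saddle point should be H9 moving from N9 to O6. The forecaster concluded that O4-H2 would be short and that H9-O6 would be the distance of a partly transferred proton.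

What does the calculation say? The structures and energies are those of OrbMol v2 (a neural network potential). The zero is the minimum on the reactant side, in gas-phase free energy (298 K and 1 atm, low modes treated after Grimme), unless noted; at the reactant end the molecules form one complex.

How much energy separates the two sides of the step? In the calculation the step has a reaction energy of -3.3 kcal/mol, from start to end of the path, where the products lie together as one complex.

How high is the barrier between the two sides? The step has a 1.6 kcal/mol barrier. The blind forecast of 4.0 kcal/mol for the barrier ended up 2.4 kcal/mol too high. The barrier rests on one initial conformer.

Where does H2 stand? Two lengths mark the sides: N2-H2 at 1.05 Å in the path's first minimum and O4-H2 at 0.99 Å at the path's product end. The optimised structure between them has N2-H2 at 1.31 Å at the saddle point and O4-H2 at 1.18 Å at the transition state. The guess of 1.12 Å for O4-H2 turned out 0.06 Å too short. The bond orders are Wiberg's, computed with GFN2-xTB. The same structure carries an N2-H2 bond order of 0.40 at the saddle and an O4-H2 bond order of 0.47.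

What of the heavier atoms beside these protons? O6-C3 is drawn double in the pyridone and turns into a single bond in the product. C5-O4 is the other bond with a computed change. The computation shows an O6-C3 bond order of 1.37 at the saddle and a C5-O4 bond order of 1.13.

Where does H9 stand? Its two bonds have an N9-H9 bond order of 0.65 and an H9-O6 bond order of 0.24. On the two sides of the step, the lengths are N9-H9 at 1.05 Å at the path's start and H9-O6 at 1.00 Å at the product end. Between those sides the calculation places N9-H9 at 1.13 Å at the transition state and H9-O6 at 1.41 Å in the transition structure. The guess of 1.32 Å for H9-O6 came out 0.09 Å too short. The potential was fitted to ωB97M-V in def2-TZVPD. The energy of the saddle point was lowered by three tenths of a kcal/mol, to match DFT on similar steps.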